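Here is the problem for the board: `C=C(C)[CH:4](N)[NH2:6].N=[C:1]=[NH:2]>>[H]/[N:6]=[C:4](\N)C(=C)C.[H]/N=[CH:1]/[NH2:2]`. How high does the barrier stand? And which of the two new bonds to hydrogen, C1-H4 or N2-H6, is further along at the transition state? The convention for the answer comes next. The saddle point and the energies are the RGD1 data set's: electronic energies at B3LYP-D3/TZVP in the gas phase, each side as the set optimised it, each molecule on its own. The set assigned the saddle point to this reaction with a trained classifier and reports no path followed from it at a DFT level. Bond orders (Wiberg, IAO basis) and IAO charges are ours, at B3LYP-D3(BJ)/def2-SVP on the set's geometries.

Let us read the structures. In `C=C(C)[CH:4](N)[NH2:6]`, C4 carries H4, two amino groups and the isopropenyl group, and N6 carries H6. In `N=[C:1]=[NH:2]`, C1 sits between two nitrogens, one of them N2. In the products, the former H4 stands on C1 and the former H6 on N2, while C4 and N6 have each given up a hydrogen. So C1-H4 forms and N2-H6 forms, C4-H4 breaks and H6-N6 breaks. C4-N6 rises to a double bond and C1-N2 drops to a single bond.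

What shape does the transition state take? We count C1, N2, H6, N6, C4, H4, so the reacting atoms form a ring of six.

How far has each hydrogen gone over at the saddle point? For H4 the calculation finds that C4-H4 has made 59% of its change in bond order at the transition state, and C1-H4 has made 57% of its change in bond order. For H6 we see that H6-N6 has made 13% of its change in bond order, and N2-H6 has made 11% of its change in bond order. On the two new bonds we asked about: C1-H4 is further along than N2-H6 at the transition state. How evenly do the four bonds share the change? The computed measure is a synchronicity of 0.57 at the transition state.

How high is the climb? The computed energies put a barrier of 31.0 kcal/mol above the separate reactants. And where do the products lie? The step comes with a -12.9 kcal/mol reaction energy. For the way back we have a reverse barrier above the separate products that comes to 43.9 kcal/mol.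

Answer: a barrier of 31.0 kcal/mol above the separate reactants at B3LYP-D3/TZVP; C1-H4 further along than N2-H6 at the transition state. A second calculation, at the more reliable ωB97M-V/def2-TZVP//B3LYP-D3(BJ)/def2-SVP and with each molecule at its lowest located minimum, gives this step a forward barrier of 38.8 kcal/mol.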